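Read the two reactants as drawn. The hydrogen member is `C[O:9][C@H:8](N)[CH2:3][OH:5]` and the methyl member is `C[O:9][C@:8](C)(N)[CH2:3][OH:5]`. In each, C8 carries the methoxy oxygen O9 and an amino group, and its neighbour C3 is a methylene carbon that carries the hydroxyl oxygen O5. The products, `C[O:9][CH2:3][C@H:8](N)[OH:5]` and `C[O:9][CH2:3][C@:8](C)(N)[OH:5]`, have the two oxygens on exchanged carbons. C8-O5 forms and C3-O9 forms, while C8-O9 breaks and C3-O5 breaks. The reacting atoms make a ring of four atoms at the transition state. The one thing changed is the remaining group on C8, hydrogen in one case and methyl in the other. It sits directly on an atom that gives up one bond to oxygen and takes on another.

What would that methyl group do? The forecaster reasoned that a carbon giving up one oxygen while only beginning to bind the other would take on partial positive character. It thought the amino group on C8 would help to carry such charge, and that a methyl group would add to this by inductive release. The forecaster also thought that the extra group would make C8 a tighter place at the transition state, but it judged that this cost should stay below the electronic gain. It expected the product sides to add no great difference. It therefore expected the methyl member to have the lower barrier, with a moderate gap.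

For everything that follows, energies are given in electronic energy at B3LYP-D3/TZVP in the gas phase, unless something else is named, and a barrier is counted from the reactant as the data set optimised it on its own. The energies are the RGD1 data set's own, at B3LYP-D3/TZVP; the set assigned each saddle point to its reaction with a trained classifier and reports no path followed from any of them at a DFT level; bond orders and charges are ours, at B3LYP-D3(BJ)/def2-SVP on the data set's geometries. On which member comes out below the other, the blind forecast that the methyl member would have the lower barrier holds: the barrier in electronic energy at B3LYP-D3/TZVP in the gas phase (above the reactant as the data set optimised it on its own) for the hydrogen member, 67.4 kcal/mol, is higher than that for the methyl member, 62.3 kcal/mol. The barrier in electronic energy at B3LYP-D3/TZVP in the gas phase (above the reactant as the data set optimised it on its own) of the methyl member lies 5.1 kcal/mol below that of the hydrogen member. As to the size of that gap: the blind forecast of 3.0 kcal/mol for the gap by which the methyl member would lie below the other, both barriers taken in electronic energy at B3LYP-D3/TZVP in the gas phase (above the reactant as the data set optimised it on its own), came out 2.1 kcal/mol too small.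

Now the two saddle points, bond by bond. Throughout, by bond order is meant the Wiberg bond order in the IAO basis, at B3LYP-D3(BJ)/def2-SVP on the data set's geometries. The changed group stands on C8. The bond to ask about at once is C8-O9, the one that C8 gives up. In the calculation, C8-O9 is further along than C8-O5 at the transition state of the hydrogen member, and C8-O9 is further along than C3-O9 at the transition state of the hydrogen member. Against the other breaking bond, at the transition state of the hydrogen member, C3-O5 is less advanced than C8-O9. With methyl in place, C8-O9 is further along than C8-O5 at the transition state of the methyl member, and at the transition state of the methyl member, C8-O9 is further along than C3-O5. Next comes the breaking bond at C3. Here C3-O5 is further along than C8-O5 at the transition state of the hydrogen member, and C3-O5 is further along than C8-O5 at the transition state of the methyl member. Set side by side, the two members are about the same in the mean share of their change in bond order that the four forming and breaking bonds have made, the share of its change in bond order that C8-O5 has made, the share of its change in bond order that C3-O9 has made, the share of its change in bond order that C8-O9 has made, the share of its change in bond order that C3-O5 has made and the synchronicity, all at the transition state. On the position of the saddle point, the transition state is central in both members. For the energy between the two sides, the reaction energy in electronic energy at B3LYP-D3/TZVP in the gas phase (between the molecules of the two sides, each as the data set optimised it on its own) for the hydrogen member, -1.9 kcal/mol, is higher than that for the methyl member, -3.8 kcal/mol.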